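`O=[C:5]1[CH2:7][CH:8]=[CH:9][C@@H:1](c2c(F)c(F)c(F)c(F)c2F)[O:4]1>>O=[C:5]=[O:4].Fc1c(F)c(F)c(/[CH:1]=[CH:9]\[CH:8]=[CH2:7])c(F)c1F`

`O=[C:5]1[CH2:7][CH:8]=[CH:9][C@H:1](C2CCCC2)[O:4]1>>O=[C:5]=[O:4].C1CCC(/[CH:1]=[CH:9]\[CH:8]=[CH2:7])C1`

Each of the two reactions drawn here, read from left to right, is a retro-hetero-Diels-Alder loss of carbon dioxide from a 3,6-dihydro-2-pyranone to a diene.

Both reactions start from the same ring and break it in the same places. Each reactant, in the pentafluorophenyl member as in the cyclopentyl member, is a six-membered ring that holds one ring oxygen, a carbonyl group and one carbon-carbon double bond. Going round the ring from the ring oxygen O4, the atoms are the carbonyl carbon C5, the methylene carbon C7, the alkene carbons C8 and C9, and then the substituted carbon C1, which is bonded back to O4. Two ring bonds break, C7-C5 and C1-O4, and the ring opens into two molecules. In the drawn products, O4-C5 rises to a double bond, C7-C8 rises to a double bond, C9-C1 rises to a double bond, and C8-C9 drops to a single bond. The products are carbon dioxide, the same molecule in both reactions, and a diene running from the methylene end at C7 to C1. The one group that is changed is the substituent on C1. In the pentafluorophenyl member it is a benzene ring carrying five fluorine atoms. In the cyclopentyl member it is a saturated ring of five carbon atoms. Each group is bonded through one of its ring carbons directly to C1, an atom of the breaking C1-O4 bond, and it stays there in the diene.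

The barriers are given at B3LYP-D3(BJ)/def2-SVP, in the gas phase, all of them; two barriers that lie 1.0 kcal/mol or less apart count as too close to call; the zero of both barriers is the reactant at its lowest located minimum; each structure is optimised at B3LYP-D3(BJ)/def2-SVP, and the harmonic frequencies are computed on it at the same level; to get the zero-point-corrected energy, the harmonic vibrations' zero-point energy is added to the electronic energy.

In electronic energy the barrier is 40.7 kcal/mol for the pentafluorophenyl member and 43.4 kcal/mol for the cyclopentyl member; the gap is 2.7 kcal/mol, and the lower barrier is the pentafluorophenyl member's.

The barriers in the zero-point-corrected energy are 38.2 kcal/mol for the pentafluorophenyl member and 40.8 kcal/mol for the cyclopentyl member, a gap of 2.6 kcal/mol with the pentafluorophenyl member as the lower.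

With the change of the kind of energy the pentafluorophenyl member's barrier moves by -2.5 kcal/mol and the cyclopentyl member's by -2.6 kcal/mol; the gap, the cyclopentyl member's barrier less the pentafluorophenyl member's, goes from +2.7 kcal/mol to +2.6 kcal/mol: a move of 0.1 kcal/mol.

Across 387 counted pairs of 306 reactions in this class, a gap moves by 0.1 kcal/mol in the median where a barrier moves by 2.5 kcal/mol (sizes alone), and by 0.4 kcal/mol or less in eight pairs of ten; counted over the 267 pairs whose gap is called in electronic energy: the same order in the zero-point-corrected energy in 257, the other order in none, too close to call in 10; the count takes in this pair too.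

Turning to a further pair of the class, what the gap is in electronic energy serves as the estimate in the zero-point-corrected energy, and eight of ten stay within 0.4 kcal/mol of that; the barriers themselves move at least twice as far: 2.5 kcal/mol in the median against 0.1 kcal/mol; these numbers leave aside how near the harmonic treatment comes to the truth.

With 0.1 kcal/mol, the move of this pair's gap lies within the allowance of 0.4 kcal/mol; the order of the two holds, with the pentafluorophenyl member the lower in electronic energy as in the zero-point-corrected energy.

How often such an estimate holds was counted on some computed cases of the class; for further cases it may hold less often.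

The electronic barriers are better taken from ωB97M-V/def2-TZVP, which on the same geometries gives 48.5 kcal/mol for the pentafluorophenyl member and 49.7 kcal/mol for the cyclopentyl member.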